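`CO/[CH:5]=[CH:9]/[CH:6]=[CH2:8].C/[CH:4]=[CH:2]/C=O`

Two new bonds have to be made here: C8-C2 forms and C5-C4 forms. Nothing is broken outright. Within the diene `[CH2:8]=[CH:6]/[CH:9]=[CH:5]/OC`, C8-C6 drops to a single bond and C9-C5 drops to a single bond, while C6-C9 between them rises to a double bond. In the enal `C/[CH:4]=[CH:2]/C=O`, C2-C4 drops to a single bond. With labels the whole change is `CO/[CH:5]=[CH:9]/[CH:6]=[CH2:8].C/[CH:4]=[CH:2]/C=O>>CO[C@@H:5]1[CH:9]=[CH:6][CH2:8][C@@H:2](C=O)[C@@H:4]1C`. C5 carries the methoxy group, C4 the methyl group and C2 the aldehyde group, so the product `CO[C@@H]1C=CC[C@@H](C=O)[C@@H]1C` is a cyclohexene with three neighbouring substituted carbons.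

At the saddle point the reacting atoms form a ring of six atoms, the approach is exo, and the diene is s-cis. The saddle point and the minima on both sides were optimised at B3LYP-D3(BJ)/def2-SVP; every other level named below is a single point on those structures.

As somebody who only wants to know what to make of a quoted barrier, I have three plain questions. How high is the barrier at the level that found the geometries? What do the other levels give for the same saddle point? And what does each of them give for the reaction energy?

A word on conventions before any energy: what follows is electronic energy at B3LYP-D3(BJ)/def2-SVP in the gas phase wherever nothing else is named, with each barrier counted from the separated molecules. For the climb to the saddle point the calculation finds a barrier in electronic energy above the separated molecules at B3LYP-D3(BJ)/def2-SVP in the gas phase that comes to 13.6 kcal/mol. Keeping the name of that level but with the other basis set, the result is a barrier in electronic energy above the separated molecules at B3LYP-D3(BJ)/def2-TZVP//B3LYP-D3(BJ)/def2-SVP in the gas phase that comes to 18.3 kcal/mol. Next in line stands a barrier in electronic energy above the separated molecules at PBE0-D3(BJ)/def2-TZVP//B3LYP-D3(BJ)/def2-SVP in the gas phase that comes to 15.2 kcal/mol. Then comes a barrier in electronic energy above the separated molecules at ωB97M-V/def2-TZVP//B3LYP-D3(BJ)/def2-SVP in the gas phase that comes to 20.1 kcal/mol. The remaining level returns a barrier in electronic energy above the separated molecules at ωB97X-D/def2-TZVP//B3LYP-D3(BJ)/def2-SVP in the gas phase that comes to 21.6 kcal/mol.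

Now the reaction energies, in the same order. The geometry's own level has a -34.5 kcal/mol reaction energy in electronic energy between the separate, relaxed molecules of the two sides at B3LYP-D3(BJ)/def2-SVP in the gas phase. After it comes a -26.3 kcal/mol reaction energy in electronic energy between the separate, relaxed molecules of the two sides at B3LYP-D3(BJ)/def2-TZVP//B3LYP-D3(BJ)/def2-SVP in the gas phase. The third entry is a -37.1 kcal/mol reaction energy in electronic energy between the separate, relaxed molecules of the two sides at PBE0-D3(BJ)/def2-TZVP//B3LYP-D3(BJ)/def2-SVP in the gas phase. The two remaining levels yield a -37.3 kcal/mol reaction energy in electronic energy between the separate, relaxed molecules of the two sides at ωB97M-V/def2-TZVP//B3LYP-D3(BJ)/def2-SVP in the gas phase and a -35.0 kcal/mol reaction energy in electronic energy between the separate, relaxed molecules of the two sides at ωB97X-D/def2-TZVP//B3LYP-D3(BJ)/def2-SVP in the gas phase.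

What is left is the distance of each barrier from the one at the geometry's own level. Set against B3LYP-D3(BJ)/def2-SVP, B3LYP-D3(BJ)/def2-TZVP//B3LYP-D3(BJ)/def2-SVP raises the barrier, counted from the separated molecules, by 4.7 kcal/mol, both in electronic energy in the gas phase. Set against B3LYP-D3(BJ)/def2-SVP, PBE0-D3(BJ)/def2-TZVP//B3LYP-D3(BJ)/def2-SVP raises the barrier, counted from the separated molecules, by 1.6 kcal/mol, both in electronic energy in the gas phase. Set against B3LYP-D3(BJ)/def2-SVP, ωB97M-V/def2-TZVP//B3LYP-D3(BJ)/def2-SVP raises the barrier, counted from the separated molecules, by 6.5 kcal/mol, both in electronic energy in the gas phase. Set against B3LYP-D3(BJ)/def2-SVP, ωB97X-D/def2-TZVP//B3LYP-D3(BJ)/def2-SVP raises the barrier, counted from the separated molecules, by 8.0 kcal/mol, both in electronic energy in the gas phase.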